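`C[N:1]1[C:7](=[O:9])[C:8](=O)[C:6](Cl)=[C:4]1c1cc(F)cc(F)c1>>C/[N:1]=[C:4](\c1cc(F)cc(F)c1)[C:6](Cl)=[C:8]=O.[C-:7]#[O+:9]`

`C[N:1]1[C:7](=[O:9])[C:8](=O)[C:6](Cl)=[C:4]1c1c(F)c(F)c(F)c(F)c1F>>C/[N:1]=[C:4](\c1c(F)c(F)c(F)c(F)c1F)[C:6](Cl)=[C:8]=O.[C-:7]#[O+:9]`

Each of the two reactions drawn here, read from left to right, is a loss of carbon monoxide from a pyrrole-2,3-dione to an imidoylketene.

The single change between the two structures is the aryl group on C4: the 3,5-difluorophenyl member bears a phenyl ring with fluorine on its two meta carbons, and the pentafluorophenyl member a phenyl ring with fluorine on each of the five carbons other than the one attached to C4. Each reactant is a five-membered ring made of N1, C7, C8, C6 and C4. N1 carries a methyl group. C7 and C8 are adjacent carbonyl carbons, and O9 is the oxygen on C7. C6 carries the chlorine atom, and C6-C4 is drawn as a double bond. In both members two bonds break, N1-C7 and C7-C8, and no new bond forms between atoms that were apart. The ring opens. N1-C4 rises to a double bond, C6-C4 drops to a single bond, and C8-C6 rises to a double bond. C7-O9, a double bond in the reactant, is drawn as a triple bond in the product. The varied group is attached to C4, which is an end of neither breaking bond; C4 stands next to N1, an end of N1-C7. The products are carbon monoxide, made up of C7 and O9, and an open chain. In that chain the methyl group stays on N1, C4 keeps the aryl group, C6 keeps the chlorine atom, and C8 with its oxygen forms a ketene unit with C6.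

For either member a barrier is the height above the reactant at its lowest located minimum; at 1.0 kcal/mol or less a gap counts as too close to call; the kind of energy and the medium stay the same throughout: electronic energy, in the gas phase; both levels are asked on one set of geometries, optimised at B3LYP-D3(BJ)/def2-SVP.

At B3LYP/def2-SVP one finds a barrier of 50.5 kcal/mol for the 3,5-difluorophenyl member and of 49.0 kcal/mol for the pentafluorophenyl member; the pentafluorophenyl member's is the lower by 1.5 kcal/mol.

At B3LYP-D3(BJ)/def2-SVP the calculation gives 49.9 kcal/mol for the 3,5-difluorophenyl member and 48.2 kcal/mol for the pentafluorophenyl member; the gap is 1.7 kcal/mol, and the lower barrier is the pentafluorophenyl member's.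

The change from B3LYP/def2-SVP to B3LYP-D3(BJ)/def2-SVP moves the 3,5-difluorophenyl member's barrier by -0.6 kcal/mol and the pentafluorophenyl member's by -0.8 kcal/mol: the gap (the pentafluorophenyl member's barrier less the 3,5-difluorophenyl member's) goes from -1.5 kcal/mol to -1.7 kcal/mol and so moves by 0.2 kcal/mol.

Among 202 counted pairs that 139 reactions of the class form, a single barrier moves by a median of 0.6 kcal/mol, the gap of a pair by a median of 0.2 kcal/mol, signs left aside; eight of ten gaps keep within 0.3 kcal/mol; counted over the 143 pairs whose gap is called at B3LYP/def2-SVP: the same order at B3LYP-D3(BJ)/def2-SVP in 136, the other order in none, too close to call in 7; this pair is one of those counted.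

Where a further pair of the class comes in, the gap at B3LYP-D3(BJ)/def2-SVP is usually found within 0.3 kcal/mol of the gap at B3LYP/def2-SVP; the barriers themselves move at least twice as far: 0.6 kcal/mol in the median against 0.2 kcal/mol; the 0.3 kcal/mol comes from the spread of the gaps' moves and holds nothing of the error of either level.

The gap of this pair moves by 0.2 kcal/mol, which lies within the 0.3 kcal/mol of eight in ten; the pentafluorophenyl member has the lower barrier at B3LYP/def2-SVP and at B3LYP-D3(BJ)/def2-SVP alike: the order holds.

How often such an estimate holds was counted on some computed cases of the class; for further cases it may hold less often.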